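Start with what sits on and next to the reacting atoms in `O=c1o[cH:9][c:7](C(F)(F)F)[cH:3][cH:1]1.c1coc([C:5]#[CH:4])c1>>O=C1O[C@H:9]2[C:7](C(F)(F)F)=[CH:3][C@@H:1]1[CH:4]=[C:5]2c1ccco1`. The step drawn here, read from left to right, is a Diels-Alder reaction of a 2-pyrone with an alkyne. The pyrone `O=c1[cH:1][cH:3][c:7](C(F)(F)F)[cH:9]o1` is a six-membered ring with one ring oxygen and a lactone carbonyl. Its two reacting carbons are C1 and C9, each carrying a hydrogen. C1 is bonded to the carbonyl carbon, and C9 to the ring oxygen. Between them lie C3, which carries a hydrogen, and C7, which carries the trifluoromethyl group and is bonded to C9. The alkyne `[CH:4]#[C:5]c1ccco1` has a terminal carbon, C4, with a hydrogen on it. Its other alkyne carbon, C5, is bonded to a furan ring at the carbon next to the furan oxygen. Two bonds form: C1-C4 and C9-C5. The hydrogen-bearing end of the alkyne meets the pyrone carbon beside the carbonyl, and the furan-bearing end meets the carbon beside the ring oxygen. In the product `O=C1O[C@@H:9]2[C:5](c3ccco3)=[CH:4][C@H:1]1[CH:3]=[C:7]2C(F)(F)F`, C1 and C9 are both stereocentres as drawn. C3-C7 rises to a double bond. C1-C3 drops to a single bond. C7-C9 drops to a single bond. C4-C5, a triple bond in the alkyne, is a double bond in the product. The new six-membered carbon ring runs through C1, C3, C7, C9, C5 and C4, and the carbonyl carbon and the ring oxygen span C1 and C9 as a two-atom lactone bridge. C9 stands between C7 and C5, the two alkene carbons that carry the trifluoromethyl group and the furan ring. Every structure stays as optimised in the gas phase; a solvent model changes the energy alone; barriers are told in electronic energy, at B3LYP-D3(BJ)/def2-SVP; a barrier is counted from the separated molecules. From the gas phase to a conductor-like polarizable continuum model of toluene this step's barrier goes from 15.9 kcal/mol to 16.8 kcal/mol; that makes a shift of +0.9 kcal/mol. Looking at all 389 counted steps of this class, eight of ten shifts lie from +0.3 kcal/mol to +1.2 kcal/mol, around a median of +0.7 kcal/mol; this step, itself counted, lies within that span. As for a further step of this class, add 0.7 kcal/mol to the value in the gas phase, and the result estimates that step's barrier in the conductor-like model of toluene, the margin being 0.5 kcal/mol, the farthest that the span runs from its median; the margin speaks of the shift alone and leaves open whether the continuum model is right; the margin of this class is larger than half of its median shift (0.5 kcal/mol against 0.7 kcal/mol): in eight of ten counted steps the barrier shifts the same way, by +0.3 kcal/mol at one end and +1.2 kcal/mol at the other. On the present step 15.9 kcal/mol plus 0.7 kcal/mol comes out at 16.6 kcal/mol; in the conductor-like model of toluene the calculation finds 16.8 kcal/mol, a distance of 0.2 kcal/mol, inside the margin; with nothing added the gap would be 0.9 kcal/mol.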